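The bonds to be made and broken, by their atom labels, are read from this drawing: `CC[C@:9]12[N:4]=[N:5][C@H:1]([N:2]=[N:6]1)[C:3](C)=[CH:11]2>>CC[c:9]1[n:4][n:5][cH:1][c:3](C)[cH:11]1.[N:2]#[N:6]`. The step drawn here, read from left to right, is a retro-Diels-Alder loss of dinitrogen from the bicyclic adduct of an azine and an alkyne. The two bonds that break are C9-N6 and N2-C1, and no pair of atoms that stands apart on the left is newly joined on the right. The reactant side holds one molecule, `CC[C@:9]12[CH:11]=[C:3](C)[C@H:1]([N:5]=[N:4]1)[N:2]=[N:6]2`, a bicycle with C9 and C1 as its bridgeheads. Three bridges of two atoms span these bridgeheads: the nitrogen pair N4 and N5, the nitrogen pair N6 and N2, and the carbon pair C11 and C3, each pair joined by a drawn double bond. C9 carries the ethyl group and C1 a hydrogen, and the methyl group sits on C3. The product side holds two molecules. One is dinitrogen, `[N:2]#[N:6]`, in which N6-N2 rises to a triple bond. The other is `CC[c:9]1[cH:11][c:3](C)[cH:1][n:5][n:4]1`, a six-membered ring of C9, N4, N5, C1, C3 and C11 with its two nitrogens adjacent. C9-N4, C9-C11, C1-N5 and C1-C3, drawn single in the bicycle, gain double-bond character in this ring. N4-N5 and C3-C11, drawn double on the left, end up as ring bonds of the product.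

A single level serves throughout, B3LYP-D3(BJ)/def2-SVP in the gas phase, for geometries and harmonic frequencies too; a reaction energy here is the product side's energy less the reactant side's, taken between the separate, relaxed molecules of the two sides; the class is one in which one molecule becomes two; 298.15 K, every species an ideal gas at 1 atm; the entropy term means minus the temperature times the entropy of the product side less that of the reactant side, so lost entropy shows as a plus. A correction of -14.5 kcal/mol leads from this step's reaction energy of -58.9 kcal/mol in electronic energy to -73.4 kcal/mol in free energy. -13.7 kcal/mol is the entropy term by itself: splitting one molecule into two trades vibration for translation and rotation; beside the entropy term stands -0.8 kcal/mol of zero-point energy and thermal enthalpy. Over all 8,900 computed steps in which one molecule becomes two, whatever their class, none larger than 27 non-hydrogen atoms, the middle one of the corrections is -15.2 kcal/mol; four in five stay between -17.1 kcal/mol and -13.4 kcal/mol; a step of an unknown class can go by the rule by the count of molecules: take 15.2 kcal/mol off its electronic reaction energy, with a margin of 1.9 kcal/mol. The margin is too narrow for some kinds of splitting, though, which take off about 18 kcal/mol. Among 54 counted steps of this class the median correction is -13.4 kcal/mol; -14.3 kcal/mol to -13.1 kcal/mol holds four in five; this step's own correction lies under that range. The reaction energy in free energy of a further step of this class is estimated as its electronic reaction energy less 13.4 kcal/mol, the margin being 0.9 kcal/mol, and at least four in five of the counted corrections lie that near the median; both margins are on the correction between the two kinds of energy, neither on the level's own error. Worked on this step, the rule by the count of molecules gives -74.1 kcal/mol; the calculation has -73.4 kcal/mol; the two lie 0.7 kcal/mol apart, inside the count's margin of 1.9 kcal/mol. With the class known, -58.9 kcal/mol less 13.4 kcal/mol comes to -72.3 kcal/mol, which leaves 1.1 kcal/mol to the computed -73.4 kcal/mol, outside the class's margin of 0.9 kcal/mol; the nearer estimate is the one by the count of molecules.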